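Start at the reactant end of the path, before any bond has started to change, where there is one molecule and no partner. The step as drawn is `c1ccc(C/[CH:3]=[CH:1]\[CH2:8][SiH3:5])cc1>>c1ccc(C[C@H:3]([SiH3:5])[CH:1]=[CH2:8])cc1`. The step drawn here, read from left to right, is a 1,3-silyl shift of an allylsilane.

Read the reactant along its chain. A phenyl ring carries a methylene group, and that methylene is joined to C3. C3 is double-bonded to C1, and each of these two carbons bears one hydrogen. C1 is joined to C8, a methylene carbon, and C8 holds Si5, a silicon atom with three hydrogens on it. The double bond is drawn cis, with the benzyl group on C3 and the carbon C8 on C1 on one side. The three reacting carbons are C3, C1 and C8, with silicon on one end of that chain and the benzyl group on the other end.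

Now the changes. The silyl group has to leave one end of the chain and arrive at the other. Si5-C3 forms. Si5-C8 breaks. C8-C1 rises to a double bond. C1-C3 drops to a single bond. That makes one bond formed, one broken and two changed in order. The three hydrogens stay on silicon, the benzyl group stays on C3, and the phenyl ring keeps all its bonds as drawn.

Read the product the same way. C8 is now a terminal methylene carbon with two hydrogens, double-bonded to C1, and C1 bears one hydrogen. These two carbons make up a vinyl group, and it sits on C3. C3 had three neighbours in the reactant and has four in the product: a hydrogen, the benzyl group, the vinyl group and the silyl group. These four differ, which makes C3 a stereocentre, and the product is drawn as one enantiomer. The reactant has no stereocentre.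

Silicon sits on a methylene carbon in the reactant and on a carbon bearing one hydrogen in the product. The double bond has one carbon group on each of its carbons in the reactant, and one carbon group in all in the product. Each side of the arrow holds one silicon-carbon bond and one carbon-carbon double bond.

A bond's progress is the share made of its change in Wiberg bond order from end to end of the path; the energies, electronic, in the gas phase, at B3LYP-D3(BJ)/def2-SVP, count from the minimum at the reactant end of the path. The barrier comes to 51.7 kcal/mol, the reaction energy to +3.5 kcal/mol. The saddle point has Si5-C3 at 2.35 Å (bond order 0.25) and Si5-C8 at 2.35 Å (bond order 0.26). There the two forming and breaking bonds have come 50% of their way on the mean; in its class, 45 steps computed alike, the median is 52% and eight of ten lie between 50% and 54%: this step lies at the lower edge of that span, within a point of its end. Up to a reaction energy of +4.2 kcal/mol, their median, these steps make up the less uphill half, with saddle points at a median of 51%; the other half at 53%: in this class the bonds have come less far at the saddle points of the less uphill steps; this step is of the less uphill half. Its class beside two others computed alike, in the order of their median reaction energies; each gives that median and the median of how far the bonds have come at the saddle points: 133 steps of the kind a reduction of a carbonyl group by a borane (hydride from boron to carbon): -41.1 kcal/mol, 31%; 111 steps of the kind a Chapman rearrangement: -18.7 kcal/mol, 46%; this step's own class, 45 steps: +4.2 kcal/mol, 52%. Over the steps of this step's class the bond in Si5-C3's place is the further along at the saddle point in 0 of every 100, the one in Si5-C8's place in 100; in 0 the two are level or no call can be made; in this step Si5-C8 is the further along. Within 2 points of the median of this step's class: there lie eight of ten or more of its steps, and so much a next step of the class has to allow for; less far the less uphill that next step is.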